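I begin with the groups around the reacting atoms in `C(OC(N[C@@H]1CCN([C@@H](c2cc(c(OC)[c:2]c2OC[CH:3]=[CH2:1])F)c2ccncc2)C1)=O)(C)(C)C>>CC(C)(C)OC(N[C@H]1CN([C@@H](c2cc(F)c(OC)[c:2]3c2OC[CH:3][CH2:1]3)c2ccncc2)CC1)=O`. C2 is the ring carbon that carries the radical. One ring neighbour of C2 bears the methoxy group. The other ring neighbour bears the ether oxygen of the allyl group. C1 is the methylene end of the double bond. C3 is the inner carbon of that double bond, joined to the methylene group next to the oxygen. I commit to the bond changes. C1-C2 forms. C1-C3 turns into a single bond. The radical sits on C3 in the product.

The drawing shows a six-membered ring closure by an aryl radical on an allyl group.

Now I ask what the structures promise. The forecaster reasoned that aryl radicals add to alkenes with very small intrinsic barriers. It thought the short tether would make the approach angle harder to reach. The forecaster judged that the methoxy group would change little. The forecaster expected a free energy cost from freezing the rotations of the tether. The forecaster reasoned that the strong driving force would keep C1 and C2 apart at the saddle point. It argued that the tether should hold them slightly closer than in an addition between separate molecules.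

Now the forming bond. The saddle point shows C1-C2 of length 2.28 Å at the saddle point. The guess of 2.30 Å for C1-C2 ended up 0.02 Å too long. For C1-C3 I read a C1-C3 distance of 1.32 Å at the reactant end of the path, then a C1-C3 distance of 1.35 Å in the transition state. For the product I have C1-C2 at 1.51 Å at the product end and a C1-C3 distance of 1.48 Å at the product end of the path.

How high is the barrier? For the energies, values are gas-phase free energy (Grimme's treatment of low modes, at 298 K and 1 atm), counted from the reactant-side minimum. A neural network potential named OrbMol v2 provided the energies and coordinates. The calculation finds an 8.7 kcal/mol barrier. The blind forecast of 8.0 kcal/mol for the barrier was 0.7 kcal/mol too low. Where does the step finish? I write down a reaction energy that comes to -35.6 kcal/mol between the minima at either end. One starting conformer stands behind the barrier. The potential aims to copy ωB97M-V/def2-TZVPD.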